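Look at the bonds that have to be made and broken in `CC[C:4]#[N+:8][N-:2]C.C1[CH:9]=[CH:5]1>>CC[C:4]1=[N:8][N:2](C)[C@H:5]2C[C@@H:9]12`: C4-C9 and N2-C5 are the two new bonds, and no bond breaks outright. C9-C5 drops to a single bond, and C4-N8 drops to a double bond.

What do you have on the left? One partner, `CC[C:4]#[N+:8][N-:2]C`, is a nitrile imine: a chain of three atoms, C4, N8 and N2, with an ethyl group on C4, a triple bond from C4 to N8, a formal plus charge on N8, a formal minus charge on N2 and a methyl group on N2. The other partner, `[CH:5]1=[CH:9]C1`, is cyclopropene: a three-membered ring of C9, C5 and one methylene carbon, with the double bond between C9 and C5. Each of those two ring carbons carries one hydrogen.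

Which end goes to which? Read the product, `CC[C:4]1=[N:8][N:2](C)[C@H:5]2C[C@@H:9]12`: C4 is bound to C9, and N2 is bound to C5. Now walk round the new ring: from C4 to N8, on to N2, to C5, to C9 and back to C4. That makes five atoms, with a double bond between C4 and N8. The ethyl group stays on C4 and the methyl group stays on N2. N8 has the same two neighbours on both sides of the arrow, C4 and N2. The methylene carbon still bridges C5 and C9, so the three-membered ring remains, fused to the new ring. Does anything leave? No: every atom of both partners reappears in the product, so the step is a plain addition of one to the other.

And between the two sides? At the saddle point the reacting atoms form a ring of five atoms: C4, N8, N2, C5 and C9.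

Energies are electronic, at B3LYP-D3(BJ)/def2-SVP; the barrier is counted from the complex of the two partners; each number in a solvent rests on single points at the gas-phase geometries and is set against the gas phase; 0.5 kcal/mol or less counts as about the same. For this step the calculation finds a barrier of 2.9 kcal/mol in the gas phase. In the conductor-like model acetonitrile raises the barrier by 0.5 kcal/mol and toluene raises it by 0.3 kcal/mol: both count as about the same as in the gas phase. In SMD acetonitrile raises the barrier by 0.7 kcal/mol and toluene raises it by 0.5 kcal/mol: the second counts as about the same as in the gas phase. For each solvent the two continuum models, the conductor-like one and SMD, give barriers within 0.5 kcal/mol of each other. Charges are IAO charges. The labelled atoms are C4, N8 and N2 of the open chain as drawn and C5 and C9 of the three-membered ring, and at them C4-C9 and N2-C5 are the new bonds, C4-N8 drops to a double bond and C9-C5 drops to a single bond. Signs aside, the labelled atoms bear 0.11 e less charge at the transition state than at the reactant end of the path. In every 100 steps computed alike whose labelled atoms bear over 0.10 e less charge, signs aside, at the transition state, acetonitrile in the conductor-like model lowers the barrier in 31, raises it in 32 and leaves it about the same in 37: this step belongs to the 37 with about the same barrier; in SMD acetonitrile raises this step's barrier.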